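Notes to self, one step, phenoxide on a chlorinated fused ring.

The forecaster could see the drawn structures, the bonds that change, the level, the medium and what was asked. It could see no number of the calculation. The reaction as drawn:

`[c:7]1([Cl:6])c(c(c2c(c1)n(c(n2)NC(C)C)-c1ccc(N2CCCCC2)cc1)C(N(C)C)=O)Cl.c1ccc[c:4](c1)[O-:2]>>[c:7]1(c(Cl)c(c2nc(n(c2c1)-c1ccc(N2CCCCC2)cc1)NC(C)C)C(N(C)C)=O)[O:2][c:4]1ccccc1.[Cl-:6]`

The drawing shows an attack of an anionic nucleophile on an aromatic carbon that carries a halogen.

Reading the drawing: the substrate has two neighbouring chlorines on its six-membered ring, and C7 bears Cl6. A dimethylamide group sits on the same ring. The five-membered ring carries an isopropylamino group, and one of its nitrogens bears an aryl group with a piperidine ring. In the phenoxide, O2 sits on C4 and carries the negative charge. As drawn, C7-O2 forms and C7-Cl6 breaks.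

Now the forecaster's reasoning, barrier side. The forecaster judged the ring poorly activated. It reasoned that the amide group meta to C7 could help only inductively. It thought the neighbouring chlorine would help inductively too. It expected only modest acceptance from the imine-type nitrogen of the fused ring. The forecaster argued that the amino group and the aryl-bearing ring nitrogen would feed electron density in and work against attack. Phenoxide was thought to be a delocalised and fairly weak nucleophile. The forecaster inferred its barrier figure from these factors.

Geometry side. The forecaster pictured a fairly advanced transition state for a weak nucleophile on such a ring. It expected C7-O2 to be largely formed and longer than a normal aryl ether bond. It expected C7-Cl6 to be moderately stretched beyond its usual length.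

Next, the calculated numbers, one at a time.

Energies and geometries rest on the neural network potential OrbMol v2.

Numbers mean gas-phase electronic energy, counted from the complex of both partners.

For the climb, the computation returns a barrier that comes to 32.9 kcal/mol. The blind guess of 27.0 kcal/mol for the barrier lies 5.9 kcal/mol under the calculated value. The step also carries a reaction energy that comes to -20.0 kcal/mol from start to end of the path, where the products remain together as one complex. Just one starting conformer and arrangement of the partners was followed.

On to the saddle point itself. Wiberg bond orders and charges stem from GFN2-xTB. Between the partners, the phenoxide has given up electron density at the saddle point, and the substrate has taken up electron density at the transition state.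

Take the new bond. The optimised transition state has C7-O2 of length 1.67 Å at the saddle point. The guess of 1.82 Å for C7-O2 is 0.15 Å longer than the calculated value. Its bonding picture there includes a C7-O2 bond order of 0.62, with a C4-O2 bond order of 1.16. The product has C7-O2 at 1.37 Å at the end of the path.

Now C7-Cl6. The reactant has C7-Cl6 of length 1.74 Å at the path's start. The transition state carries a C7-Cl6 bond order of 0.84 in the transition state and C7-Cl6 at 1.84 Å in the transition structure. The guess of 2.12 Å for C7-Cl6 is 0.28 Å longer than the calculated value. The potential imitates ωB97M-V/def2-TZVPD. A fit to DFT on like steps lowered the energy of the saddle point by three tenths of a kcal/mol.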